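Let us start with what is on the board. In `C=C/[CH:2]=[N+:4](/C)[O-:9]` the carbon end C2 carries a vinyl group and one hydrogen, N4 next to it carries a methyl group, and O9 is a bare terminal oxygen bonded only to N4. In `C[C:8]#[CH:6]` the two triple-bonded carbons differ: C8 carries a methyl group and C6 carries a hydrogen. We have a nitrone and a terminal alkyne, and each molecule offers two ends to the other.

That gives us a fork, and the question is which alkyne end meets which nitrone end. On the substituted carbon at oxygen path, C2-C6 and O9-C8 form: `C=C/[CH:2]=[N+:4](/C)[O-:9].C[C:8]#[CH:6]>>C=C[C@@H:2]1[N:4](C)[O:9][C:8](C)=[CH:6]1`. On the substituted carbon at carbon path, C2-C8 and O9-C6 form: `C=C/[CH:2]=[N+:4](/C)[O-:9].C[C:8]#[CH:6]>>C=C[C@@H:2]1[N:4](C)[O:9][CH:6]=[C:8]1C`. Each drawn product has a five-membered ring, with the vinyl group on C2 and the methyl group on N4. What differs is the place of the alkyne methyl group: on the ring carbon bonded to O9 in `C=C[C@H:2]1[CH:6]=[C:8](C)[O:9][N:4]1C`, on the ring carbon bonded to C2 in `C=C[C@H]1C(C)=CON1C`.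

What would one guess from these drawings alone? The forecaster reasoned that C8 against C2 would put the alkyne methyl group and the vinyl group on adjacent ring atoms, and that sending C8 to the oxygen would avoid that contact. It reasoned that the methyl group should make the alkyne the electron-richer partner, and that the filled orbital of the alkyne would meet the empty orbital of the nitrone. The forecaster argued that the large lobe of that filled orbital would sit on C6, and that the empty orbital would be concentrated on C2. The forecaster expected that both lines of thought would favour the substituted carbon at oxygen path. The forecaster thought that a small methyl group and an unpolar alkyne would limit the gap between the two barriers.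

Barriers are counted from the separated molecules; unless something else is named they are given in electronic energy, in the gas phase, at ωB97M-V/def2-TZVP//B3LYP-D3(BJ)/def2-SVP. On the order of the two paths, the blind forecast that the substituted carbon at oxygen path would have the lower barrier holds: the barrier in electronic energy above the separated molecules at ωB97M-V/def2-TZVP//B3LYP-D3(BJ)/def2-SVP in the gas phase on the substituted carbon at carbon path, 16.8 kcal/mol, is higher than that on the substituted carbon at oxygen path, 15.1 kcal/mol. The blind forecast of 2.5 kcal/mol for the gap by which the substituted carbon at oxygen path would lie below the other, both barriers taken in electronic energy above the separated molecules at ωB97M-V/def2-TZVP//B3LYP-D3(BJ)/def2-SVP in the gas phase, came out 0.8 kcal/mol too large, which counts as a hit. The substituted carbon at oxygen path is favoured over the substituted carbon at carbon path, of the paths computed, and the barrier in electronic energy above the separated molecules at ωB97M-V/def2-TZVP//B3LYP-D3(BJ)/def2-SVP in the gas phase of the substituted carbon at oxygen path lies 1.7 kcal/mol below that of the substituted carbon at carbon path.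

We now walk up to each saddle point and ask what the atoms are doing there. By bond order is meant the Wiberg bond order in the IAO basis, by charge the IAO charge, at B3LYP-D3(BJ)/def2-SVP. At each transition state the reacting atoms form a ring of five atoms. The optimised structure has 2.18 Å for C2-C6 and 2.09 Å for O9-C8 at the transition state of the substituted carbon at oxygen path. Its rival has 2.24 Å for C2-C8 and 2.00 Å for O9-C6 at the transition state of the substituted carbon at carbon path, and at the transition state of the substituted carbon at carbon path, O9-C6 and C2-C8 are about equally far along. As for the position along the path, the transition state is early in both paths.

Now we read the charges, starting with the atoms of the nitrone. At the oxygen, the charge on O9 at the transition state of the substituted carbon at oxygen path, -0.44 e, is more negative than that at the transition state of the substituted carbon at carbon path, -0.41 e. At the carbon end, the charge on C2 at the transition state of the substituted carbon at carbon path, -0.04 e, and that at the transition state of the substituted carbon at oxygen path, -0.03 e, are about the same. Over on the alkyne, the two carbons show -0.28 e on C6 at the transition state of the substituted carbon at oxygen path and 0.04 e on C8. The alkyne carbons of the rival structure show -0.16 e on C6 at the transition state of the substituted carbon at carbon path and -0.08 e on C8.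

Past the saddle points lie the two products, and here the reaction energy in electronic energy between the separate, relaxed molecules of the two sides at ωB97M-V/def2-TZVP//B3LYP-D3(BJ)/def2-SVP in the gas phase on the substituted carbon at oxygen path, -46.3 kcal/mol, is lower than that on the substituted carbon at carbon path, -43.3 kcal/mol. Finally, with the functional that gave us the geometries, the barrier in electronic energy above the separated molecules at B3LYP-D3(BJ)/def2-SVP in the gas phase on the substituted carbon at carbon path, 12.8 kcal/mol, is higher than that on the substituted carbon at oxygen path, 11.7 kcal/mol.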